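To the forecaster, the two reactants `CC(=O)O` and `CC(C)=C=N` should meet in a ring of reacting atoms in which the methyl group of the acid gives up a hydrogen while the carbonyl oxygen bonds to carbon. The forecaster reasoned that the polarity of this pairing was mismatched. It reasoned that the central carbon of the cumulene was the electrophilic site and that the dimethyl-bearing terminal carbon was the nucleophilic one. The oxygen lone pair would therefore have to attack the carbon that wants electrons least, and the hydrogen would go to the carbon that would rather take a nucleophile. The forecaster thought the methyl carbon-hydrogen bond strong and only weakly acidic. On both counts it expected the barrier to be high. For the geometry, the forecaster argued that the receiving carbon should become protonated and that its neighbour should take on cationic character before the weakly nucleophilic oxygen could bond there. The breaking carbon-hydrogen bond was therefore expected to be markedly stretched at the saddle point, and the new carbon-oxygen contact was expected to be longer than a finished bond but clearly closing. The forecaster judged that both changes would be more than midway complete. It also expected a product that would not lie below the reactants. The forecaster concluded that the transition state would be late.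

The labelled reaction is `O[C:4](=[O:9])[CH3:7].C[C:6](C)=[C:8]=N>>[H]/N=[CH:8]\[C:6](C)(C)[O:9][C:4](O)=[CH2:7]`. Read from the drawn structures, H7-C8 forms and O9-C6 forms, while C7-H7 breaks. C7-C4 rises to a double bond, C4-O9 drops to a single bond, and C6-C8 drops to a single bond. The product is one molecule, `[H]/N=[CH:8]\[C:6](C)(C)[O:9][C:4](=[CH2:7])O`. At the transition state the reacting atoms H7, C7, C4, O9, C6 and C8 form a ring of six atoms.

The RGD1 data set reports no path followed from this saddle point at a DFT level; it assigned the saddle point to this reaction with a trained classifier. The saddle point and the energies are the set's: electronic energies at B3LYP-D3/TZVP in the gas phase, each side as the set optimised it, each molecule on its own. Ours, at B3LYP-D3(BJ)/def2-SVP on the set's geometries, are the bond orders (Wiberg, IAO basis) and the IAO charges.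

The hydrogen transfer comes up at the start of the geometry. The optimised saddle point has C7-H7 measuring 1.61 Å at the transition state. On this breaking bond, the forecast of 1.45 Å for C7-H7 came out 0.16 Å too short. The hydrogen's new partner is close, with H7-C8 measuring 1.24 Å. The other closing contact of the ring appears as O9-C6 measuring 2.28 Å. For the oxygen-to-carbon distance: the forecast of 1.95 Å for O9-C6 came out 0.33 Å too short.

The bond orders describe the same picture in shares of change. C7-H7 has made 70% of its change in bond order, and H7-C8 has made 65% of its change in bond order. For the carbon-oxygen contact, O9-C6 has made 26% of its change in bond order. The guess that both changes would be more than midway complete does not hold for O9-C6. At the transition state, C7-H7 is further along than O9-C6. Within the acid's skeleton the calculation finds a bond order of 1.31 for C7-C4 at the transition state and a bond order of 1.49 for C4-O9. The spread among the changes is expressed by a synchronicity of 0.74 at the transition state. On average the three forming and breaking bonds stand at 54% of their change in bond order at the transition state. As to where the saddle point stands between the two sides, the blind forecast that the transition state would be late does not hold: the transition state is central.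

The energies remain. The two sides are separated by a reaction energy of 5.6 kcal/mol. The way back has a reverse barrier above the product that comes to 40.5 kcal/mol. In the forward direction the computed result is a barrier above the separate reactants that comes to 46.1 kcal/mol. The blind forecast of 55.0 kcal/mol for the barrier came out 8.9 kcal/mol too high. A second calculation, at the more reliable ωB97M-V/def2-TZVP//B3LYP-D3(BJ)/def2-SVP and with each molecule at its lowest located minimum, gives this step a forward barrier of 57.5 kcal/mol.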